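The forecaster thought of a ring the moment it saw the two structures. They are drawn like this, with the reacting atoms labelled: `[CH2:7]=[O+:6][O-:4].COC(=O)[C:9](SC)=[CH2:3]>>COC(=O)[C@@:9]1(SC)[O:4][O:6][CH2:7][CH2:3]1`. The step drawn here, read from left to right, is a 1,3-dipolar cycloaddition of a carbonyl oxide to an alkene. Partner A is `[CH2:7]=[O+:6][O-:4]`, which bears O4, O6 and C7, and partner B is `[CH2:3]=[C:9](SC)C(=O)OC`, which bears C3 and C9.

Partner A has a methylene carbon, C7, bonded to the positively charged O6, and O6 carries the negatively charged O4. O4 and C7 are the two ends of this three-atom unit, and O6 is its middle atom. Partner B has a methylene end, C3, double-bonded to C9, and C9 carries a methoxycarbonyl group and a methylthio group. Each end of the three-atom unit meets one end of the double bond: two bonds form, C7-C3 and O4-C9. C3-C9 drops to a single bond, and C7-O6 drops to a single bond. The ester group and the sulfur stay attached to their carbon throughout. The product `COC(=O)[C@]1(SC)CCOO1` is a five-membered ring with two adjacent oxygens.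

From these structures the forecaster reasoned that a carbonyl oxide would be a very reactive dipole with a small gap between its frontier orbitals. It concluded that the addition should be intrinsically easy when counted from the complex of the two partners. The two substituents on C9 should make that carbon the harder end to reach, and the unsubstituted C3 should be the exposed end. The forecaster expected C7-C3 to be the shorter forming distance at the transition state, since it would join the two unsubstituted ends. O4-C9 should stay the longer distance, since it would end at the quaternary C9. The forecaster argued that an easy and strongly exothermic addition should have a transition state resembling the reactants. It concluded that this transition state would be early.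

What does the located saddle point look like? It has the exo shape, with the ester carbonyl group s-cis to the C3-C9 double bond, and carries a single imaginary frequency of 183i cm-1. The optimised structure has C7-C3 at 2.40 Å at the transition state, and the forecast of 2.20 Å for C7-C3 was 0.20 Å too short. The closed ring has C7-C3 at 1.52 Å at the product end of the path. The other forming bond appears in the saddle-point structure as O4-C9 at 2.62 Å at the transition state. The forecast of 2.45 Å for O4-C9 was 0.17 Å too short. The closed ring has O4-C9 at 1.44 Å at the product end of the path.

How far have the bonds come at this point? By bond order is meant the Wiberg bond order in the IAO basis, by charge the IAO charge, at B3LYP-D3(BJ)/def2-SVP. The forming bonds carry a bond order of 0.22 for C7-C3 at the transition state and a bond order of 0.10 for O4-C9. Beside them stand a bond order of 1.45 for C7-O6 and a bond order of 1.62 for C3-C9. C7-C3 has covered 20% of the way to its product bond order, and O4-C9 has covered 9% of the way to its product bond order. On average the two forming bonds stand at 15% of their change in bond order. Which bond carries the motion across the saddle point? Of the stretching of the two forming bonds in the imaginary mode, C7-C3 makes up 82%, and of the stretching of the two forming bonds in the imaginary mode, O4-C9 makes up 18%. As to where the saddle point lies on the path, the blind forecast that the transition state would be early holds: the transition state is early.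

Which frontier orbitals face each other? Partner A has the HOMO of partner A at -6.7 eV at B3LYP-D3(BJ)/def2-SVP and the LUMO of partner A at -2.6 eV at B3LYP-D3(BJ)/def2-SVP. Partner B has the HOMO of partner B at -6.1 eV at B3LYP-D3(BJ)/def2-SVP and the LUMO of partner B at -1.3 eV at B3LYP-D3(BJ)/def2-SVP. Across the two partners, the gap from the HOMO of partner A to the LUMO of partner B at B3LYP-D3(BJ)/def2-SVP, 5.5 eV, is larger than the gap from the HOMO of partner B to the LUMO of partner A at B3LYP-D3(BJ)/def2-SVP, 3.5 eV. Where does the charge go? Partner A has taken up 0.06 e of charge at the transition state, and partner B has given up 0.06 e of charge at the transition state.

The energies come last. Barriers are counted from the complex of the two partners; unless something else is named they are given in electronic energy, in the gas phase, at ωB97M-V/def2-TZVP//B3LYP-D3(BJ)/def2-SVP. The calculation assigns the whole step a reaction energy of -58.2 kcal/mol in electronic energy between the minima at the two ends of the path at ωB97M-V/def2-TZVP//B3LYP-D3(BJ)/def2-SVP in the gas phase. The climb to the saddle point comes out as a barrier of 2.7 kcal/mol in electronic energy above the complex of the two partners at ωB97M-V/def2-TZVP//B3LYP-D3(BJ)/def2-SVP in the gas phase. For this barrier, the blind forecast of 7.0 kcal/mol for the barrier in electronic energy above the complex of the two partners at ωB97M-V/def2-TZVP//B3LYP-D3(BJ)/def2-SVP in the gas phase was 4.3 kcal/mol too high.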